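The cyclopropyl member: `C1CC1[C:9]#[N+:8][O-:4].CO[C:1]#[CH:5]>>CO[c:1]1[c:9](C2CC2)[n:8][o:4][cH:5]1`

The isopropyl member: `CC(C)[C:9]#[N+:8][O-:4].CO[C:1]#[CH:5]>>CO[c:1]1[c:9](C(C)C)[n:8][o:4][cH:5]1`

The pair shown is made of two reactions of a single class: each time, from left to right as drawn, a 1,3-dipolar cycloaddition of a nitrile oxide to an alkyne.

Same in both reactions: the alkyne, its triple bond C1-C5 with the methoxy group on C1 and a hydrogen on C5, and the nitrile oxide unit, the chain C9, N8, O4 with a triple bond C9-N8, a positive charge on N8 and a negative charge on O4. On the left-hand side of the cyclopropyl member and of the isopropyl member stand these two separate molecules; on the right-hand side stands one molecule, built on a five-membered ring running C1, C9, N8, O4, C5 and back to C1. That ring has two bonds the left-hand side lacks: C9-C1 is a new bond, and O4-C5 is a new bond. No link between atoms is gone outright; what is gone is the triple bond between C1 and C5, the triple bond between C9 and N8, and the two formal charges. The one group changed is the group on C9: a cyclopropyl ring in the cyclopropyl member, an isopropyl group in the isopropyl member. On the left-hand side it is bonded to C9 of the nitrile oxide; on the right-hand side it is bonded to C9 of the ring. C9 is itself an atom whose bonds change, so on each side the group sits on such an atom.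

Only the kind of energy changes; level and medium stay B3LYP-D3(BJ)/def2-SVP and the gas phase; either member's reaction energy is a difference between the separate, relaxed molecules of the two sides: right-hand side less left-hand side; neither kind of energy has structures of its own: structures and harmonic frequencies are those of B3LYP-D3(BJ)/def2-SVP; lower means further towards the negative; at 1.0 kcal/mol or less apart, two reaction energies are too close to call; each free energy is that of ideal gases at 1 atm and 298.15 K; a product that is one molecule has less free motion than the two reactants had, and only the free energy counts that loss of entropy.

The reaction energies in electronic energy are -85.1 kcal/mol (the cyclopropyl member) and -85.3 kcal/mol (the isopropyl member): too close to call, the difference being 0.2 kcal/mol.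

In free energy the cyclopropyl member shows a reaction energy of -67.6 kcal/mol, the isopropyl member one of -66.2 kcal/mol; the cyclopropyl member's reaction energy is the lower of the two, by 1.4 kcal/mol.

On paper, the isopropyl member's reaction forwards and the cyclopropyl member's backwards add up to an exchange, whose energy is the isopropyl member's reaction energy less the cyclopropyl member's.

Between electronic energy and free energy the shifts in reaction energy are +17.5 kcal/mol for the cyclopropyl member, +19.1 kcal/mol for the isopropyl member; with its sign, the difference is -0.2 kcal/mol before and +1.4 kcal/mol after the change, 1.6 kcal/mol apart.

For 101 counted pairs from 82 reactions of the class, one reaction energy shifts by 17.8 kcal/mol and a pair's difference by 0.8 kcal/mol (median sizes); in eight pairs out of ten the difference changes by 1.6 kcal/mol at most; of 61 pairs with a lower member in electronic energy, that member is still the lower in free energy in 52, the other one in none, and the call is too close in 9; this pair is one of the pairs counted for the class.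

If a pair is a new one of this class, carry the difference in electronic energy over unchanged; eight times out of ten the difference in free energy lies within 1.6 kcal/mol of that; the lower member stays the lower in 52 of 61 pairs that can be ranked; single reaction energies are shifted at least twice as much, 17.8 kcal/mol against 0.8 kcal/mol in the median; the accuracy of the harmonic treatment is not what these counts test.

Held against that rule, this pair's difference changes by 1.6 kcal/mol, within the rule's 1.6 kcal/mol; in electronic energy no lower member can be named, while in free energy the cyclopropyl member lies lower.

How often such an estimate holds was counted on some computed cases of the class; for further cases it may hold less often.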